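`CC(=O)/[CH:5]=[N+:3](\C)[CH2-:6].FC(F)(F)[C:7]#[CH:2]>>CC(=O)[C@@H:5]1[N:3](C)[CH2:6][CH:2]=[C:7]1C(F)(F)F`

`C/[N+:3]([CH2-:6])=[CH:5]\[C:4](C)=O.Br[C:7]#[CH:2]>>C[N:3]1[CH2:6][CH:2]=[C:7](Br)[C@@H:5]1[C:4](C)=O`

Taken from left to right as drawn, the one reaction is a 1,3-dipolar cycloaddition of an azomethine ylide to an alkyne and so is the other.

The single change: the trifluoromethyl member has a trifluoromethyl group on C7, and the bromo member has a bromine atom there. Left-hand side, for both: the azomethine ylide and the alkyne. In the ylide, N3 carries a formal positive charge and is double-bonded to C5, which bears an acetyl group. C6 is a methylene end with a formal negative charge on it. In the alkyne, C7 is triple-bonded to C2, and C2 carries a hydrogen. Right-hand side: one neutral molecule built on a five-membered ring of N3, C5, C7, C2 and C6. Two bonds form, C5-C7 and C6-C2, and they close that ring. C7-C2 is a triple bond on the left and a double bond in the ring. The ylide's carbon-nitrogen double bond is a single bond in the ring, and both formal charges are gone. Note for later: the changed group sits directly on C7, an atom whose bonds change, on both sides of the arrow. On the left, C7 is an alkyne carbon. On the right, it is a ring carbon joined to C5 and C2.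

Which member has the lower, that is the more negative, reaction energy is said only for differences above 1.0 kcal/mol; both reaction energies are defined alike: the difference between the separate, relaxed molecules of the two sides, with the left-hand side subtracted; neither the kind of energy nor the medium changes: each number is an electronic reaction energy in the gas phase; the structures of reactants and products were optimised once, at B3LYP-D3(BJ)/def2-SVP, and both levels use them.

The reaction energies at B3LYP/def2-SVP are -71.2 kcal/mol (the trifluoromethyl member) and -69.6 kcal/mol (the bromo member), so that the trifluoromethyl member lies 1.6 kcal/mol lower.

The trifluoromethyl member's reaction energy at B3LYP-D3(BJ)/def2-SVP amounts to -78.8 kcal/mol, the bromo member's to -77.5 kcal/mol: a difference of 1.3 kcal/mol, and the trifluoromethyl member lies lower.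

On paper, the bromo member's reaction forwards and the trifluoromethyl member's backwards add up to an exchange, whose energy is the bromo member's reaction energy less the trifluoromethyl member's.

As the level changes, the trifluoromethyl member's reaction energy shifts by -7.6 kcal/mol, the bromo member's by -7.9 kcal/mol; the difference between the two changes by 0.3 kcal/mol, from +1.6 kcal/mol to +1.3 kcal/mol.

In this class, where 545 pairs of 374 reactions are counted, signs aside, the median is 7.2 kcal/mol for a reaction energy's shift and 0.6 kcal/mol for a difference's change, and 1.1 kcal/mol bounds the change in eight pairs out of ten; ranking is possible at B3LYP/def2-SVP for 483 pairs: at B3LYP-D3(BJ)/def2-SVP the ranking comes out the same in 462, opposite in none, too close to call in 21; this pair was itself counted.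

If a further pair from the class is to be judged, estimate the difference at B3LYP-D3(BJ)/def2-SVP by the one at B3LYP/def2-SVP; eight times out of ten the two lie within 1.1 kcal/mol; the lower member stays the lower in 462 of 483 pairs that can be ranked; single reaction energies are shifted at least twice as much, 7.2 kcal/mol against 0.6 kcal/mol in the median; the 1.1 kcal/mol reflects how the differences scatter, not how accurate either level is.

This pair: a change of 0.3 kcal/mol in the difference, within the 1.1 kcal/mol that covers eight pairs in ten; the trifluoromethyl member stays the lower member, at B3LYP/def2-SVP and at B3LYP-D3(BJ)/def2-SVP.

How often such an estimate holds was counted on some computed cases of the class; for further cases it may hold less often.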